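`O=[N+]([O-])c1cccc([C:7]#[CH:1])c1.C[S:6][OH:5]>>C[S@:6](/[CH:1]=[CH:7]/c1cccc([N+](=O)[O-])c1)=[O:5]`

`FC(F)(F)[C:7]#[CH:1].C[S:6][OH:5]>>C[S@@:6](/[CH:1]=[CH:7]/C(F)(F)F)=[O:5]`

The two reactions drawn here belong to one class: read from left to right, each is a syn addition of a sulfenic acid to an alkyne over five centres, giving the vinyl sulfoxide.

Both reactions use the same sulfenic acid, in which S6 bears a methyl group and O5, and O5 bears H5. Its partner in each case is a terminal alkyne with the triple bond C7-C1, where C1 carries a hydrogen and C7 carries the group that varies. The 3-nitrophenyl member and the trifluoromethyl member are drawn with the same changes: the C1-S6 bond forms, the C7-H5 bond forms, and the O5-H5 bond breaks. The C7-C1 bond drops to a double bond. O5 stays on S6, where it is drawn as the sulfoxide oxygen, with the S6-O5 bond rising from a single to a double bond. The one group that is changed sits on C7, an atom that gains a bond, and next to C1. In the 3-nitrophenyl member, that group is a benzene ring joined to C7 through one ring carbon, with a nitro group meta to that carbon. In the trifluoromethyl member, it is a carbon bearing three fluorine atoms, joined directly to C7. Each product is a vinyl sulfoxide, with S6 on C1 and with H5 and the varied group on C7.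

Each structure is the one optimised at B3LYP-D3(BJ)/def2-SVP, whatever the level of its energy; at 1.0 kcal/mol or less a gap counts as too close to call; every barrier below is an electronic energy in the gas phase; the two barriers have the same kind of zero: the separated molecules.

At B3LYP-D3(BJ)/def2-SVP one finds a barrier of 8.8 kcal/mol for the 3-nitrophenyl member and of 3.3 kcal/mol for the trifluoromethyl member; the gap is 5.5 kcal/mol, and the lower barrier is the trifluoromethyl member's.

At B3LYP-D3(BJ)/def2-TZVP the calculation gives 10.4 kcal/mol for the 3-nitrophenyl member and 4.9 kcal/mol for the trifluoromethyl member; the gap is 5.5 kcal/mol, and the lower barrier is the trifluoromethyl member's.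

The barriers move by +1.6 kcal/mol for the 3-nitrophenyl member and by +1.6 kcal/mol for the trifluoromethyl member between B3LYP-D3(BJ)/def2-SVP and B3LYP-D3(BJ)/def2-TZVP: taken as the trifluoromethyl member's barrier less the 3-nitrophenyl member's, the gap is -5.5 kcal/mol before the change and after, the same to the tenth.

Taking the counted pairs of the class together, 212 pairs of 169 reactions, the sizes of the moves have these medians: 1.8 kcal/mol for a barrier, 0.3 kcal/mol for a gap; for eight of ten gaps the move is 0.6 kcal/mol or less; where the gap is called at B3LYP-D3(BJ)/def2-SVP, in 99 pairs, the order holds at B3LYP-D3(BJ)/def2-TZVP in 86, turns in none and is too close to call in 13; this pair is among those counted.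

When a further pair of the class is taken up, carry the gap over from B3LYP-D3(BJ)/def2-SVP to B3LYP-D3(BJ)/def2-TZVP unchanged and allow 0.6 kcal/mol, which covers eight cases of ten; a single barrier is another matter: its median move, 1.8 kcal/mol, is at least twice the gap's, 0.3 kcal/mol; what is counted is what the change of level does to a pair's gap, not the error of either level.

The gap of this pair moves by 0.0 kcal/mol, which lies within the 0.6 kcal/mol that covers eight cases of ten; the trifluoromethyl member has the lower barrier at B3LYP-D3(BJ)/def2-SVP and at B3LYP-D3(BJ)/def2-TZVP alike: the order holds.

How often such an estimate holds was counted on some computed cases of the class; for further cases it may hold less often.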